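Exam question: follow the step `Fc1ccccc1[C:7]#[N+:6][S-:8].C[CH:1]=[CH2:9]>>C[C@H:1]1[C:7](c2ccccc2F)=[N:6][S:8][CH2:9]1` along its path, and state its barrier and the place of its transition state.

Answer: two bonds have to be made, C7-C1 and S8-C9, and no bond is broken outright. C7-N6 is drawn as a triple bond on the left and as a double bond on the right, and C1-C9 drops to a single bond. As drawn, from left to right, this step is a 1,3-dipolar cycloaddition of a nitrile sulfide to an alkene.

Now the atoms. In the nitrile sulfide `Fc1ccccc1[C:7]#[N+:6][S-:8]` the chain runs from C7 through N6 to S8. C7 carries a benzene ring with a fluorine atom ortho to the point of attachment, N6 bears the formal positive charge and S8 the formal negative charge. In propene `[CH2:9]=[CH:1]C` C1 carries the methyl group and C9 is the methylene end of the double bond. The drawn reaction joins the ends of that chain to the two alkene carbons: C7 goes to the methyl-bearing C1 and S8 goes to the methylene carbon C9. The ring of the drawn product `C[C@@H:1]1[CH2:9][S:8][N:6]=[C:7]1c1ccccc1F` has five members: one nitrogen, one sulfur and three carbons. Its atoms run in the sequence C1, C7, N6, S8, C9, and the fluorinated benzene ring stays on C7 and the methyl group on C1. What remains open concerns the path: how high it climbs, where its transition state stands, and how the bonds change.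

Throughout, the level is B3LYP-D3(BJ)/def2-SVP in the gas phase and the energies are given in electronic energy, unless something else is named; a barrier is counted from the complex of the two partners. Likewise, the bond orders are of Wiberg's kind, in the IAO basis and the charges are IAO charges.

The atoms to look at are the two pairs that have to bond, C7 with C1 and S8 with C9. For these pairs, at 1% of the stretch of the path in which the bonds change the electronic energy at B3LYP-D3(BJ)/def2-SVP in the gas phase is 7.8 kcal/mol above the complex of the two partners, with C7-C1 at 2.72 Å (bond order 0.05), S8-C9 at 3.01 Å (0.06).

Where does the transition state lie? The transition state lies at 39% of the stretch of the path in which the bonds change. Judged by how far the bond changes have come, the transition state is early. How high does it stand? The calculation finds a 13.8 kcal/mol barrier in electronic energy above the complex of the two partners at B3LYP-D3(BJ)/def2-SVP in the gas phase. Beside it stands a 16.0 kcal/mol barrier in electronic energy above the complex of the two partners at ωB97M-V/def2-TZVP//B3LYP-D3(BJ)/def2-SVP in the gas phase.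

In how many stages do the bonds change? Along the path the bonds change in one stage. At which point of that stretch is each new bond half changed? C7-C1 is half changed at 52% of the stretch of the path in which the bonds change, and S8-C9 is half changed at 54% of that stretch.

Turning once more to C7-C1 and S8-C9, at 97% of the stretch of the path in which the bonds change the electronic energy at B3LYP-D3(BJ)/def2-SVP in the gas phase is 22.4 kcal/mol below the complex of the two partners, with C7-C1 at 1.59 Å (bond order 0.94), S8-C9 at 2.13 Å (0.88). The point at 97% of that stretch is not the path's end: its energy stands 11.4 kcal/mol above the minimum at the product end of the path. The step has a reaction energy of -33.8 kcal/mol in electronic energy between the minima at the two ends of the path at B3LYP-D3(BJ)/def2-SVP in the gas phase. With the geometries unchanged, a better level, ωB97M-V/def2-TZVP, gives this step a reaction energy of -44.0 kcal/mol.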